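Student: If I quote a barrier for this hydrogen shift in `C[C@@]1(CO)[CH2:2][NH:6]1`, how much does the number depend on the level that I name with it?

Tutor: Let us look at the molecule before any number. The reactant is a three-membered ring of one nitrogen and two carbons. One ring carbon is quaternary and carries a methyl group and a hydroxymethyl group. The other ring carbon is C2, a methylene carbon, and it is bonded directly to the ring nitrogen N6, which bears one hydrogen of its own. The hydrogen that moves, H2, sits on C2. With its labels the step is `C[C@]1(CO)[NH:6][CH2:2]1>>C[C@]1(CO)[NH2+:6][CH-:2]1`.

Two bonds change. C2-H2 breaks, and N6-H2 forms. C2 and N6 are neighbours, so the hydrogen passes between two atoms that are already bonded to each other, and at the saddle point the reacting atoms C2, H2 and N6 form a ring of three atoms. In the product `C[C@@]1(CO)[CH-:2][NH2+:6]1` the ring is still drawn closed, N6 carries two hydrogens and a formal positive charge, and C2 keeps one hydrogen and carries a formal negative charge.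

Now your question splits into parts. What does the dispersion term do to the barrier? What does the move to the other named level do to it? And how high is the climb at each level?

A convention is needed here: energies are given in electronic energy at B3LYP-D3(BJ)/def2-SVP in the gas phase, unless something else is named, and a barrier is counted from the minimum at the reactant end of the path. The saddle point and the minima on both sides were optimised at that level, and every other level is a single point on those geometries.

The shifts come before the barriers themselves. For the dispersion term, the calculation gives this result: at B3LYP-D3(BJ)/def2-SVP, in electronic energy, the D3(BJ) dispersion term moves the barrier, counted from the minimum at the reactant end of the path, by 0.4 kcal/mol, which counts as about the same. For the change of level, set against B3LYP-D3(BJ)/def2-SVP, M06-2X/def2-TZVP//B3LYP-D3(BJ)/def2-SVP moves the barrier, counted from the minimum at the reactant end of the path, by 0.2 kcal/mol, which counts as about the same, both in electronic energy in the gas phase.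

Then the barriers, in the same order of levels: with the saddle point and the minima on both sides kept as optimised at B3LYP-D3(BJ)/def2-SVP, the barrier in electronic energy above the minimum at the reactant end of the path in the gas phase comes to 72.5 kcal/mol at B3LYP-D3(BJ)/def2-SVP, 72.9 kcal/mol at B3LYP/def2-SVP and 72.7 kcal/mol at M06-2X/def2-TZVP.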